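In `C[C:3]1=[CH:4][CH2:11][CH2:10][CH:7]=[C:1]1F.Cl[C:12]#[CH:2]>>C[c:3]1[cH:4][cH:11][cH:10][cH:7][c:1]1F.Cl[CH:12]=[CH2:2]`, the bonds H11-C2 and H10-C12 have to be made, and the bonds H11-C11 and C10-H10 have to be broken. The step drawn here, read from left to right, is a transfer of two hydrogens from a cyclohexadiene to an alkyne, drawn as one step. The cyclohexadiene `C[C:3]1=[CH:4][CH2:11][CH2:10][CH:7]=[C:1]1F` is a six-membered carbon ring whose atoms run C3, C4, C11, C10, C7, C1 and back to C3. Its two double bonds lie between C3 and C4 and between C7 and C1, and a single bond joins C1 to C3. C3 carries a methyl group and C1 a fluorine atom. C11 and C10 are the two saturated ring carbons; they are bonded to each other and each holds two hydrogens, H11 being one of the pair on C11 and H10 one of the pair on C10. The alkyne `[CH:2]#[C:12]Cl` has a triple bond between C12 and C2, with chlorine on C12 and a hydrogen on C2. H11 passes to C2 and H10 to C12. New in `C[c:3]1[cH:4][cH:11][cH:10][cH:7][c:1]1F` is the benzene ring, with one hydrogen on each of C11 and C10. In `[CH2:2]=[CH:12]Cl`, chloroethene, C2-C12 drops to a double bond; C12 bears chlorine and the former H10, and C2 bears the former H11 beside its own hydrogen. Barriers from the separated molecules, in electronic energy, in the gas phase, on geometries optimised at B3LYP-D3(BJ)/def2-SVP. 22.0 kcal/mol at B3LYP-D3(BJ)/def2-SVP, 25.4 kcal/mol at B3LYP-D3(BJ)/def2-TZVP: this step's barrier moves by +3.4 kcal/mol between the two. Its class, 46 steps computed alike, has a median of +3.8 kcal/mol for that change, with eight of ten from +3.4 kcal/mol to +4.2 kcal/mol: this step lies at the lower edge of that span. For a next step computed alike, put the B3LYP-D3(BJ)/def2-TZVP barrier at the B3LYP-D3(BJ)/def2-SVP barrier plus the class's median, allowance 0.4 kcal/mol: eight of ten or more of the counted steps lay inside. Left as it stands, this step's 22.0 kcal/mol at B3LYP-D3(BJ)/def2-SVP lies 3.4 kcal/mol from its barrier at B3LYP-D3(BJ)/def2-TZVP; after the median is added the sum, 25.8 kcal/mol, stands 0.4 kcal/mol away, within the allowance. None of the 46 steps counted is this step. B3LYP-D3(BJ)/def2-TZVP puts this step's barrier too low: on the same geometries ωB97M-V/def2-TZVP gives 32.8 kcal/mol.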